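`C[C:3]1(C)[C:6](=O)[O:5][C@@H:8]1C#N`

Two bonds have to break here, C3-C8 and O5-C6, and I read them off the drawn step: `C[C:3]1(C)[C:6](=O)[O:5][C@@H:8]1C#N>>C[C:3](C)=[C:6]=O.N#C[CH:8]=[O:5]`. I commit to that list. No bond forms between atoms that start out unconnected.

Now the ring. The reactant `C[C:3]1(C)[C:6](=O)[O:5][C@@H:8]1C#N` holds a ring of four atoms. I walk around it: C3 carries the two methyl groups, C6 carries the carbonyl oxygen, O5 is the ring oxygen, and C8 carries the hydrogen and the cyano group. I cut C3-C8. I cut O5-C6. That leaves two fragments. C3 stays with C6, and C3-C6 rises to a double bond, which gives `CC(C)=C=O`. C8 stays with O5, and C8-O5 rises to a double bond, which gives `N#CC=O`. One molecule goes in and two come out.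

The step drawn here, read from left to right, is a [2+2] cycloreversion of a beta-lactone to a ketene and a carbonyl compound.

The bookkeeping is done, so I turn to the energy. I write down what is open. How high is the barrier? From which minimum do I count it? What happens to the number when I change the functional and leave the structures alone? Where does the step end?

I fix my convention before I touch any number. What follows is electronic energy at ωB97M-V/def2-TZVP on geometries from B3LYP-D3(BJ)/def2-SVP in the gas phase, with each barrier counted from the reactant at its lowest located minimum, wherever nothing else is named.

I take the height first. The calculation puts this saddle point at a barrier that comes to 60.9 kcal/mol above the reactant at its lowest located minimum, in electronic energy at ωB97M-V/def2-TZVP//B3LYP-D3(BJ)/def2-SVP in the gas phase.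

Next I ask about the zero. There is one reactant here, with no partner to separate from. A second count still stands open. The path has a barrier that comes to 60.9 kcal/mol above the minimum at the reactant end of the path, in electronic energy at ωB97M-V/def2-TZVP//B3LYP-D3(BJ)/def2-SVP in the gas phase.

Now I hold the structures still and swap the functional. With the saddle point and the minima on both sides kept as optimised at B3LYP-D3(BJ)/def2-SVP, the barrier in electronic energy above the reactant at its lowest located minimum in the gas phase comes to 57.2 kcal/mol at B3LYP-D3(BJ)/def2-SVP, 60.7 kcal/mol at M06-2X/6-311+G(d,p), 60.1 kcal/mol at PBE0-D3(BJ)/def2-TZVP, 62.1 kcal/mol at ωB97X-D/def2-TZVP and 60.9 kcal/mol at ωB97M-V/def2-TZVP.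

I want each shift on its own, measured against the method that built the geometries. I go through them one by one. To begin, from B3LYP-D3(BJ)/def2-SVP to M06-2X/6-311+G(d,p)//B3LYP-D3(BJ)/def2-SVP the barrier, counted from the reactant at its lowest located minimum, rises by 3.5 kcal/mol; both barriers are in electronic energy in the gas phase. Next, from B3LYP-D3(BJ)/def2-SVP to PBE0-D3(BJ)/def2-TZVP//B3LYP-D3(BJ)/def2-SVP the barrier, counted from the reactant at its lowest located minimum, rises by 2.9 kcal/mol; both barriers are in electronic energy in the gas phase. Then, from B3LYP-D3(BJ)/def2-SVP to ωB97X-D/def2-TZVP//B3LYP-D3(BJ)/def2-SVP the barrier, counted from the reactant at its lowest located minimum, rises by 4.9 kcal/mol; both barriers are in electronic energy in the gas phase.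

That leaves the end of the step. The path shows a reaction energy of 33.5 kcal/mol between the minima at the two ends of the path, in electronic energy at B3LYP-D3(BJ)/def2-SVP in the gas phase. It also shows a reaction energy of 37.3 kcal/mol between the minima at the two ends of the path, in electronic energy at ωB97M-V/def2-TZVP//B3LYP-D3(BJ)/def2-SVP in the gas phase.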